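On the drawing `C[Si](C)(C)[C:4]#[N+:9][O-:6].CC(=O)[C:7]#[CH:5]>>CC(=O)[c:7]1[o:6][n:9][c:4]([Si](C)(C)C)[cH:5]1` there are two bonds to make, C4-C5 and O6-C7, and nothing to break outright. The step drawn here, read from left to right, is a 1,3-dipolar cycloaddition of a nitrile oxide to an alkyne.

Take the left-hand molecule. It is a trimethylsilyl nitrile oxide: a chain of three atoms, C4, N9 and O6, with a triple bond between C4 and N9, a formal plus charge on N9 and a formal minus charge on O6. The two ends of that chain, C4 and O6, are the atoms that take on new partners. C4 carries the trimethylsilyl group, so silicon stands directly on a reacting carbon. O6 has its bond to N9 and nothing else.

The right-hand molecule is a terminal alkyne, with C5 and C7 joined by the triple bond. C5 carries one hydrogen. C7 carries the acetyl group, so a carbonyl carbon stands directly on this reacting carbon, with the carbonyl oxygen and a methyl group on it.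

Now match the ends. C4-C5 joins the carbon with the silyl group to the carbon with the hydrogen. O6-C7 joins the oxygen of the nitrile oxide to the carbon with the acetyl group. The drawing therefore fixes one orientation of the two molecules, and the product is the isoxazole that comes of it.

That product has a ring of five atoms, which runs O6, N9, C4, C5, C7 and back to O6. The bond between O6 and N9 is now a ring bond, and the formal charges of the nitrile oxide are gone. Neither triple bond stays as drawn: C4-N9 and C5-C7 each end up as a double bond of the ring. The trimethylsilyl group stays on C4, next to N9. The acetyl group stays on C7, next to O6. The hydrogen stays on C5, which stands between C4 and C7.

At the saddle point the reacting atoms form a ring of five atoms, with C4-C5 and O6-C7 as its two forming links.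

Energies are electronic, at B3LYP-D3(BJ)/def2-SVP in the gas phase, counted from the complex of the two partners; how far a bond has come means the share made of its change in Wiberg bond order between the path's two ends. The step has a barrier of 21.9 kcal/mol and a reaction energy of -61.0 kcal/mol. At the saddle point C4-C5 measures 2.08 Å (bond order 0.35) and O6-C7 measures 2.40 Å (bond order 0.18). The 158 steps of its class, computed alike, have a median of 18% for how far the two forming bonds have come at the saddle point, and eight of ten lie between 16% and 20%; here it is 22% on the mean: this step lies over the upper end of that span. Of these steps the half with a reaction energy of -76.0 kcal/mol or under has its saddle points at a median of 17%, the other half at 19%: in this class the bonds have come less far at the saddle points of the more downhill steps; this step is of the less downhill half. Taken class by class, 167 classes computed alike: the classes' saddle points lie at a median of 26% in the third with the most downhill median reaction energies (-107.9 kcal/mol to -35.0 kcal/mol), 39% in the middle third, 51% in the third at the uphill end (-7.8 kcal/mol to +38.4 kcal/mol); this step's class, at -76.0 kcal/mol, belongs to the first third; for related steps textbooks know this direction, the more downhill the earlier the saddle point, as the Hammond postulate. In this step's class the bonds have come within 2 points of the class's median in eight of ten or more of the steps: so much to allow for on a next step of the class; less far the more downhill that next step is.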